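Look at the drawing and accept only what it shows. The reactant `O=[N+]([O-])c1cccc(N2[CH2:3][CH:5]=[CH:1][CH2:6]2)c1` is a five-membered ring of one nitrogen and four carbons. On the nitrogen sits a phenyl ring, and that phenyl ring bears a nitro group in the meta position. Right next to the ring nitrogen stand C3 and C6, two methylene carbons. C3 is joined to C5, C6 is joined to C1, and C5 and C1 share the double bond of the ring. Each methylene carbon carries a hydrogen that reacts: H3 on C3, H6 on C6.

The step as drawn is `O=[N+]([O-])c1cccc(N2[CH2:3][CH:5]=[CH:1][CH2:6]2)c1>>O=[N+]([O-])c1cccc(-n2[cH:3][cH:5][cH:1][cH:6]2)c1.[H][H]`. As drawn, from left to right, this step is a loss of dihydrogen from a five-membered ring (a 1,4-elimination across the ring). The same nitrophenyl group stands on the nitrogen of `O=[N+]([O-])c1cccc(-n2[cH:3][cH:5][cH:1][cH:6]2)c1`, and the two hydrogens leave as `[H][H]`. In this step H3-C3 breaks, C6-H6 breaks and the new bond H3-H6 forms. The drawing gives neither the timing of these changes nor their cost. A sceptic wants numbers for both, and their terms come next. The level is B3LYP-D3(BJ)/def2-SVP in the gas phase, the energies are given in electronic energy and a barrier is counted from the minimum at the reactant end of the path, unless something else is named. Bond orders are Wiberg bond orders in the IAO basis and charges are IAO charges.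

Take H3 and H6 and the carbons that hold them, C3 and C6. How long is each of the three bonds at this point, and what order does each have? 26% into the stretch of the path in which the bonds change, the electronic energy at B3LYP-D3(BJ)/def2-SVP in the gas phase stands at 52.7 kcal/mol above the minimum at the reactant end of the path; H3-H6 is 1.27 Å long (bond order 0.24), H3-C3 is 1.40 Å long (0.64), C6-H6 is 1.41 Å long (0.63).

A climb needs a summit. Where does the transition state lie? The transition state is reached at 36% of the stretch of the path in which the bonds change. And how high does that summit stand? The calculation gives a barrier of 55.8 kcal/mol in electronic energy above the minimum at the reactant end of the path at B3LYP-D3(BJ)/def2-SVP in the gas phase. Beside it stands a barrier of 56.8 kcal/mol in electronic energy above the minimum at the reactant end of the path at ωB97M-V/def2-TZVP//B3LYP-D3(BJ)/def2-SVP in the gas phase.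

How far have H3-H6, H3-C3 and C6-H6 come in bond order at that summit? At the transition state the three forming and breaking bonds stand, on average, at 45% of their change in bond order; under 40% counts as early and over 60% as late, so it is central; the per cent of the stretch measures something else, the place on the way.

Does C6-H6 part from C6 on its own, or do H3-C3 and H3-H6 move with it? Along the path C6-H6 and H3-C3 change together, and along the path C6-H6 and H3-H6 change together. The path runs in one stage.

Now past the summit: how much bond order do C3 and C6 keep to H3 and H6, and how short is H3-H6? 92% into the stretch of the path in which the bonds change, the electronic energy at B3LYP-D3(BJ)/def2-SVP in the gas phase stands at 27.7 kcal/mol above the minimum at the reactant end of the path; H3-H6 is 0.77 Å long (bond order 0.92), H3-C3 is 2.07 Å long (0.06), C6-H6 is 2.07 Å long (0.05). From the point at 92% of that stretch the energy has 16.0 kcal/mol yet to fall to the minimum at the product end of the path. The calculation puts the step at a reaction energy of 11.7 kcal/mol in electronic energy between the minima at the two ends of the path at B3LYP-D3(BJ)/def2-SVP in the gas phase.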